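When this dipole meets this imine, which end goes to which end? These notes work up from the structures. The dipole is `C[C:3]#[N+:5][S-:1]`. C3 carries a methyl group and a triple bond to N5, N5 has the positive formal charge, and S1, joined to N5, has the negative one. Its two ends are C3 and S1. The imine is `C/[CH:6]=[N:9]/c1ccccc1`. C6 carries a methyl group and one hydrogen and is double-bonded to N9, and N9 carries the phenyl ring. Its two ends are C6 and N9. With two ends on each side, two pairings can be drawn.

The carbon to dipole carbon path: this way round is one of two ways in which these two partners could add; calculation alone does not settle which way such partners take in an experiment.

Here the drawing is `C[C:3]#[N+:5][S-:1].C/[CH:6]=[N:9]/c1ccccc1>>C[C:3]1=[N:5][S:1][N:9](c2ccccc2)[C@@H:6]1C`. C3-C6 forms and S1-N9 forms. C6-N9 drops to a single bond, and C3-N5, drawn triple in the dipole, is drawn double in `C[C:3]1=[N:5][S:1][N:9](c2ccccc2)[C@@H:6]1C`. Going round the ring, the atoms run C3, N5, S1, N9, C6.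

The other pairing is the carbon to dipole sulfur path, drawn as `C[C:3]#[N+:5][S-:1].C/[CH:6]=[N:9]/c1ccccc1>>C[C:3]1=[N:5][S:1][C@@H:6](C)[N:9]1c1ccccc1`. Here C3-N9 forms and S1-C6 forms. N9-C6 drops to a single bond here too, and C3-N5 is drawn double in `C[C:3]1=[N:5][S:1][C@@H:6](C)[N:9]1c1ccccc1`. This ring runs C3, N5, S1, C6, N9. Note to self: keep the partners straight, as S1 ends up bonded to N9 in one product and to C6 in the other. Each product holds a five-membered ring.

Open questions: at each transition state, how long are the new bonds, and how far have they come? Has one new bond gone further than its partner? What barrier does each path have? How do the two products compare?

One convention for the bond data: bond orders are Wiberg bond orders in the IAO basis, at B3LYP-D3(BJ)/def2-SVP.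

Start with the pairing of C3 with C6. The optimised saddle point has C3-C6 at 2.04 Å and S1-N9 at 2.70 Å at the transition state of the carbon to dipole carbon path. How far have those two bonds come? The two forming bonds have made 34% of their change in bond order on average.

Now the pairing of C3 with N9 and S1 with C6. Its optimised saddle point has C3-N9 at 2.02 Å and S1-C6 at 2.73 Å at the transition state of the carbon to dipole sulfur path. The same question applies to these bonds, and the two forming bonds have made 28% of their change in bond order on average.

Next come the energies. The setting, unless another is named: electronic energy, ωB97M-V/def2-TZVP//B3LYP-D3(BJ)/def2-SVP, the gas phase; a barrier is measured from the separated molecules.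

Setting the two barriers side by side, from the carbon to dipole sulfur path to the carbon to dipole carbon path the barrier in electronic energy above the separated molecules at ωB97M-V/def2-TZVP//B3LYP-D3(BJ)/def2-SVP in the gas phase goes up by 16.1 kcal/mol, from 1.7 kcal/mol to 17.8 kcal/mol. The carbon to dipole sulfur path is favoured over the carbon to dipole carbon path, of the paths computed.

And the products? The reaction energy in electronic energy between the separate, relaxed molecules of the two sides at ωB97M-V/def2-TZVP//B3LYP-D3(BJ)/def2-SVP in the gas phase on the carbon to dipole sulfur path, -44.9 kcal/mol, is lower than that on the carbon to dipole carbon path, -32.8 kcal/mol.

Where do the two transition states differ? Start with their place on the path: the transition state is early in both paths. Then take the progress of the forming bonds, path against path: the mean share of their change in bond order that the two forming bonds have made at the transition state of the carbon to dipole carbon path, 34%, is larger than that at the transition state of the carbon to dipole sulfur path, 28%. How evenly do the two new bonds share that progress? The synchronicity at the transition state of the carbon to dipole carbon path, 0.77, is smaller than that at the transition state of the carbon to dipole sulfur path, 0.93. Looking at the bonds one by one, at the transition state of the carbon to dipole carbon path, C3-C6 is further along than S1-N9. For the rival pairing, C3-N9 and S1-C6 are about equally far along at the transition state of the carbon to dipole sulfur path.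

A final look at the two barriers, this time from the geometry calculations: the barrier in electronic energy above the separated molecules at B3LYP-D3(BJ)/def2-SVP in the gas phase on the carbon to dipole carbon path, 10.8 kcal/mol, is higher than that on the carbon to dipole sulfur path, -2.4 kcal/mol.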